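`O(c1c2c(nc3C(C(=O)Nc4ccccc4F)=C(O)CCn32)cc[c:5]1)C[CH:3]=[CH2:6]`

Bonds to be made and broken, C3-C5 and C6-C3, read off this drawing: `O(c1c2c(nc3C(C(=O)Nc4ccccc4F)=C(O)CCn32)cc[c:5]1)C[CH:3]=[CH2:6]>>c12n3CCC(=C(c3nc1cc[c:5]1c2OC[C@H:3]1[CH2:6])C(Nc1ccccc1F)=O)O`. C3-C5 forms, and no bond is drawn as breaking. C6-C3 turns into a single bond. The step is an attack of an aryl radical on an allyl group that closes a five-membered ring.

Neighbours next. C5 is the ring carbon drawn with the unpaired electron, flanked by a ring carbon bearing hydrogen and by the ring carbon bearing the allyl oxygen. C3 is the inner alkene carbon, joined to the methylene carbon on that oxygen, and C6 is the terminal alkene carbon. In the product, C5, the oxygen-bearing ring carbon, the oxygen, the methylene carbon and C3 make up the new ring, and C6 hangs off C3 as the drawn radical centre. The fluorophenyl amide and the hydroxyl group lie several bonds from all of these atoms.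

How long is the new bond at the saddle point, and how does C6-C3 look there beside the drawn double bond? The calculation shows a C3-C5 distance of 2.34 Å at the transition state, beside C6-C3 at 1.34 Å in the transition structure. For comparison, the drawn double bond comes with C6-C3 measuring 1.32 Å in the path's first minimum. The closed ring comes with C3-C5 at 1.52 Å in the path's last minimum and C6-C3 measuring 1.48 Å at the product end of the path.

How high is the climb? For the energies, the zero is the starting minimum, in gas-phase electronic energy. OrbMol v2 (a neural network potential) provided both energies and geometries. This closure has a barrier of 2.7 kcal/mol. Where does the step finish? The computation finds a reaction energy that comes to -33.7 kcal/mol between the minima at either end. A single starting conformer stands behind the barrier. The potential aims to copy ωB97M-V in def2-TZVPD.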